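`FC(F)(F)c1ccc([C:5]#[CH:4])cc1.C[S:1][OH:8]`

Bonds to make: C5-H8 and C4-S1; bond to break: O8-H8; all three can be read off this drawing: `FC(F)(F)c1ccc([C:5]#[CH:4])cc1.C[S:1][OH:8]>>C[S@:1](/[CH:4]=[CH:5]/c1ccc(C(F)(F)F)cc1)=[O:8]`. As drawn, from left to right, this step is a syn addition of a sulfenic acid to an alkyne over five centres, giving the vinyl sulfoxide.

Left side, molecule one: `[CH:4]#[C:5]c1ccc(C(F)(F)F)cc1`, a benzene ring carrying a terminal alkyne and, para to it, a trifluoromethyl group. C5 is the alkyne carbon bonded to the ring, and C4 is the terminal carbon, with its own hydrogen. Molecule two: `C[S:1][OH:8]`, the sulfenic acid: S1 holds a methyl group and O8, and O8 holds H8. Right side: a single molecule, `C[S@@](=O)/C=C/c1ccc(C(F)(F)F)cc1`, the vinyl sulfoxide.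

New on the product side are C4-S1, joining the sulfur to the terminal carbon, and C5-H8, on the carbon that bears the ring. O8-H8 is gone: H8 passes from O8 to C5. C5-C4 is drawn triple on the left and double on the right. The sulfur-oxygen bond is drawn single on the left and double on the right, and O8 is now bonded to S1 alone. S1 carries the methyl group, O8 and C4, and the product is drawn with a defined configuration at this sulfur. C4 bears S1, its own hydrogen and C5; C5 bears the ring, the former H8 and C4. S1 and the ring stand trans across C5-C4, which places S1 and H8 cis on the drawn alkene.

Both levels are run on one set of geometries, from B3LYP-D3(BJ)/def2-SVP; the comparison is of electronic energies in the gas phase; each reaction energy is taken between the separate, relaxed molecules of the two sides. For this step the calculation gives a reaction energy of -26.4 kcal/mol at B3LYP-D3(BJ)/def2-SVP and of -32.9 kcal/mol at B3LYP-D3(BJ)/def2-TZVP, a shift of -6.5 kcal/mol. Within the class, over 289 counted steps, the shift has its median at -5.9 kcal/mol; -6.6 kcal/mol to -4.5 kcal/mol holds eight of ten; among those counted, this step lies inside that span. On a further step of the class, take 5.9 kcal/mol off its reaction energy at B3LYP-D3(BJ)/def2-SVP to estimate the one at B3LYP-D3(BJ)/def2-TZVP, allowing 1.4 kcal/mol, as far as that span reaches from the median; it is the shift's spread that the margin measures: how near either level comes to the true value is another matter. Worked on this step, -26.4 kcal/mol less 5.9 kcal/mol makes -32.3 kcal/mol; the value computed at B3LYP-D3(BJ)/def2-TZVP is -32.9 kcal/mol, a gap of 0.6 kcal/mol, inside the margin.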